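Student: When someone quotes "the barrier" of this step, which number is that?

Tutor: Start with the bonds that have to be made and changed, in the step as drawn: `C/[CH:9]=[CH:3]/[CH:5]=[CH:8]/Cl.COC(OC)[CH:4]=[O:7]>>COC(OC)[C@@H:4]1[C@H:9](C)[CH:3]=[CH:5][C@H:8](Cl)[O:7]1`. Two new bonds form: C9-C4 joins the methyl-bearing end of the chain to the carbon of the carbonyl group, and C8-O7 joins the chlorine-bearing end to the carbonyl oxygen. No bond is drawn as breaking outright. Three drawn double bonds change instead: C9-C3 drops to a single bond, C5-C8 drops to a single bond, C4-O7 drops to a single bond, and C3-C5 rises to a double bond. Read around the product, C4, C9, C3, C5, C8 and O7 make a ring of six atoms, with the dimethoxymethyl group on C4, the methyl group on C9 and the chlorine on C8.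

The step drawn here, read from left to right, is a hetero-Diels-Alder reaction of a diene with a heterodienophile.

The saddle point between the two ends is the endo one, and one saddle point can be quoted as several numbers, all of them correct. Two questions decide what a quoted figure means. From where is it counted? And how high is it when the same structures are treated at another level?

First a convention: the level is ωB97M-V/def2-TZVP//B3LYP-D3(BJ)/def2-SVP in the gas phase, the energies are given in electronic energy and a barrier is counted from the separated molecules, unless something else is named. The endo saddle point then carries a barrier that comes to 22.3 kcal/mol in electronic energy above the separated molecules at ωB97M-V/def2-TZVP//B3LYP-D3(BJ)/def2-SVP in the gas phase.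

The same saddle point also carries a barrier that comes to 24.5 kcal/mol in electronic energy above the complex of the two partners at ωB97M-V/def2-TZVP//B3LYP-D3(BJ)/def2-SVP in the gas phase. How far apart do the two zeros lie at the level of the geometries? Counted from the complex of the two partners the barrier in electronic energy at B3LYP-D3(BJ)/def2-SVP in the gas phase is 4.6 kcal/mol higher than counted from the separated molecules. Keep basis-set superposition in mind: with a double-zeta basis, partners that sit close use each other's basis functions, so the complex and the saddle point both come out a few kcal/mol too low relative to the separated molecules.

Now hold the structures still and change only the method. Level after level on the same structures (the saddle point and the minima on both sides, from B3LYP-D3(BJ)/def2-SVP), the barrier in electronic energy above the separated molecules in the gas phase reads 17.2 kcal/mol at B3LYP-D3(BJ)/def2-SVP, 15.2 kcal/mol at PBE0-D3(BJ)/def2-SVP, 24.3 kcal/mol at ωB97X-D/def2-TZVP and 22.3 kcal/mol at ωB97M-V/def2-TZVP. Next come the shifts against the level of the geometries. Set against B3LYP-D3(BJ)/def2-SVP, PBE0-D3(BJ)/def2-SVP//B3LYP-D3(BJ)/def2-SVP lowers the barrier, counted from the separated molecules, by 2.0 kcal/mol; both barriers are in electronic energy in the gas phase. Set against B3LYP-D3(BJ)/def2-SVP, ωB97X-D/def2-TZVP//B3LYP-D3(BJ)/def2-SVP raises the barrier, counted from the separated molecules, by 7.1 kcal/mol; both barriers are in electronic energy in the gas phase.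

Where does the step lead? The path ends with a -25.5 kcal/mol reaction energy in electronic energy between the minima at the two ends of the path at B3LYP-D3(BJ)/def2-SVP in the gas phase. The same two ends carry a -27.1 kcal/mol reaction energy in electronic energy between the minima at the two ends of the path at ωB97M-V/def2-TZVP//B3LYP-D3(BJ)/def2-SVP in the gas phase.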